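The forecaster reasoned from the first look that this bicycle should give up dinitrogen with a large driving force, since a very stable triple bond would be created. It concluded that the transition state would sit well before the midpoint, with both breaking bonds stretched and still clearly interacting.

Now the drawing, for my own later use, because I will forget the numbering. The reactant is `O=C(c1ccco1)[C@H]1C[C@H]2N=C[C@@H]1N=N2`, and the whole step is `O=C(c1ccco1)[C@H]1C[C@@H:7]2[N:1]=[N:4][C@H:8]1[CH:6]=[N:9]2>>O=C(c1ccco1)[C@H]1C[CH:7]=[N:9][CH:6]=[CH:8]1.[N:4]#[N:1]`. C7 and C8 are the bridgeheads, and three bridges of two atoms each connect them. One bridge is N1 and N4, joined by a double bond. The second is N9 and C6, also joined by a double bond, with N9 on C7 and C6 on C8. The third is a methylene on C7 and, next to it, the ring carbon on C8 that carries the carbonyl group with its furan ring. C8-N4 breaks and N1-C7 breaks. N4-N1 rises to the triple bond of dinitrogen. What stays behind is the six-membered ring `O=C(c1ccco1)[C@@H]1[CH:8]=[CH:6][N:9]=[CH:7]C1`. In that ring C7-N9 rises to a double bond, C8-C6 rises to a double bond and N9-C6 drops to a single bond.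

Back to the forecast. The forecaster reasoned that a partial radical or charge at C8 would spread over the neighbouring C6-N9 unit in an allyl-like way. It expected less of that help at C7, with only the imine nitrogen and the methylene beside it. It therefore expected C8-N4 to be stretched further than N1-C7 at the transition state, with both still short of their final separation. The forecaster judged the barrier by comparison with other bridged compounds that lose dinitrogen, and it expected the conjugation of the emerging ring to help.

On to the calculation, geometry before energy. The saddle point has a single imaginary frequency of 509i cm-1. C8-N4 makes up 52% of the stretching of the two breaking bonds in the imaginary mode, and N1-C7 makes up 48% of the stretching of the two breaking bonds in the imaginary mode. The optimised structure at the start of the path has a C8-N4 distance of 1.51 Å at the reactant end of the path and an N1-C7 distance of 1.51 Å. Moving to the saddle, the structure shows a C8-N4 distance of 1.86 Å at the transition state. The forecast of 2.25 Å for C8-N4 came out 0.39 Å too long. The other breaking bond comes in with an N1-C7 distance of 1.78 Å. For this bond, the forecast of 2.05 Å for N1-C7 came out 0.27 Å too long. Side by side, C8-N4 at the transition state, 1.86 Å, is longer than N1-C7, 1.78 Å.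

Turning to energies, energies are given in electronic energy at B3LYP-D3(BJ)/def2-TZVP//B3LYP-D3(BJ)/def2-SVP in the gas phase, unless something else is named, and a barrier is counted from the minimum at the reactant end of the path. The step as a whole carries a reaction energy in electronic energy between the minima at the two ends of the path at B3LYP-D3(BJ)/def2-TZVP//B3LYP-D3(BJ)/def2-SVP in the gas phase that comes to -37.7 kcal/mol. The climb to the saddle comes out as a barrier of 6.1 kcal/mol in electronic energy above the minimum at the reactant end of the path at B3LYP-D3(BJ)/def2-TZVP//B3LYP-D3(BJ)/def2-SVP in the gas phase. The blind forecast of 28.0 kcal/mol for the barrier in electronic energy above the minimum at the reactant end of the path at B3LYP-D3(BJ)/def2-TZVP//B3LYP-D3(BJ)/def2-SVP in the gas phase came out 21.9 kcal/mol too high.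

Last, the electronic side of the saddle. For what comes next, by bond order is meant the Wiberg bond order in the IAO basis, by charge the IAO charge, at B3LYP-D3(BJ)/def2-SVP. The two breaking bonds stand at a C8-N4 bond order of 0.56 at the transition state and an N1-C7 bond order of 0.60. Around the ring the computed structure has a C8-C6 bond order of 1.25, a C7-N9 bond order of 1.26 and an N9-C6 bond order of 1.59. The departing nitrogen pair has an N4-N1 bond order of 2.33. C8-N4 has covered 40% of the way to its product bond order, and N1-C7 has covered 36% of the way to its product bond order. C8-N4 and N1-C7 are about equally far along at the transition state. The two breaking bonds have made 38% of their change in bond order on average at the transition state. As for the position of the saddle on the path, the blind forecast that the transition state would be early holds: this is an early transition state.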